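Two new bonds have to be made in `C/[CH:5]=[CH:7]/[CH:9]=[CH2:1].O=C1C=C(Br)C(=O)[CH:8]=[CH:4]1>>C[C@H:5]1[CH:7]=[CH:9][CH2:1][C@@H:4]2C(=O)C=C(Br)C(=O)[C@H:8]12`: C1-C4 and C5-C8. No bond has to be broken outright. The step drawn here, read from left to right, is a Diels-Alder reaction.

Reading the drawing further, C7-C5 drops to a single bond, C1-C9 drops to a single bond, C9-C7 rises to a double bond, and C4-C8 drops to a single bond. The methyl group stays on C5, and the bromine stays on its ring carbon, in a double bond that is drawn the same on both sides. A new six-membered ring runs through C1, C9, C7, C5, C8 and C4. The saddle point on the way there is the exo one.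

How high is the climb to that saddle point? And when someone quotes a barrier for this step, which barrier do they mean, and what happens to the figure when the choice of energy, method or surroundings is different?

To have a starting figure, what follows is electronic energy at ωB97M-V/def2-TZVP on geometries from B3LYP-D3(BJ)/def2-SVP in the gas phase wherever nothing else is named, with each barrier counted from the separated molecules. The saddle point carries a barrier in electronic energy above the separated molecules at ωB97M-V/def2-TZVP//B3LYP-D3(BJ)/def2-SVP in the gas phase that comes to 13.8 kcal/mol.

Now the kinds of energy, one at a time. Zero-point energy comes in next, with a barrier in electronic energy with zero-point energy above the separated molecules at ωB97M-V/def2-TZVP//B3LYP-D3(BJ)/def2-SVP in the gas phase that comes to 15.8 kcal/mol. Enthalpy is the next kind, and it gives a barrier in enthalpy above the separated molecules at ωB97M-V/def2-TZVP//B3LYP-D3(BJ)/def2-SVP in the gas phase that comes to 14.9 kcal/mol. Free energy is the figure a synthetic chemist usually asks for, and the harmonic treatment gives a barrier in free energy (harmonic, 1 atm) above the separated molecules at ωB97M-V/def2-TZVP//B3LYP-D3(BJ)/def2-SVP in the gas phase that comes to 29.5 kcal/mol.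

The soft vibrations can be handled another way: in the treatment of low modes after Grimme, each vibration's entropy lies between that of a harmonic oscillator and that of a free rotor, the softer the vibration the closer to the rotor, while zero-point energy and enthalpy stay harmonic. That treatment brings a barrier in free energy (low modes after Grimme, 1 atm) above the separated molecules at ωB97M-V/def2-TZVP//B3LYP-D3(BJ)/def2-SVP in the gas phase that comes to 30.2 kcal/mol. The remaining choice is the standard state, which brings a barrier in free energy (harmonic, 1 M) above the separated molecules at ωB97M-V/def2-TZVP//B3LYP-D3(BJ)/def2-SVP in the gas phase that comes to 27.7 kcal/mol and a barrier in free energy (low modes after Grimme, 1 M) above the separated molecules at ωB97M-V/def2-TZVP//B3LYP-D3(BJ)/def2-SVP in the gas phase that comes to 28.3 kcal/mol.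

What about the method itself, with the structures left alone? Side by side, one set of structures, the saddle point and the minima on both sides as optimised at B3LYP-D3(BJ)/def2-SVP, gives a barrier in electronic energy above the separated molecules in the gas phase of 6.3 kcal/mol at B3LYP-D3(BJ)/def2-SVP, 5.7 kcal/mol at B3LYP-D3(BJ)/6-31G(d), 3.9 kcal/mol at PBE0-D3(BJ)/def2-SVP, 14.5 kcal/mol at ωB97X-D/def2-TZVP and 13.8 kcal/mol at ωB97M-V/def2-TZVP. Taking the geometry's own level as the reference, in electronic energy in the gas phase, the change from B3LYP-D3(BJ)/def2-SVP to B3LYP-D3(BJ)/6-31G(d)//B3LYP-D3(BJ)/def2-SVP moves the barrier, counted from the separated molecules, by 0.6 kcal/mol, which counts as about the same. On the same reference, in electronic energy in the gas phase, the change from B3LYP-D3(BJ)/def2-SVP to PBE0-D3(BJ)/def2-SVP//B3LYP-D3(BJ)/def2-SVP lowers the barrier, counted from the separated molecules, by 2.4 kcal/mol. The remaining comparison is this one: in electronic energy in the gas phase, the change from B3LYP-D3(BJ)/def2-SVP to ωB97X-D/def2-TZVP//B3LYP-D3(BJ)/def2-SVP raises the barrier, counted from the separated molecules, by 8.2 kcal/mol.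

And the surroundings? At B3LYP-D3(BJ)/def2-SVP, in electronic energy, a conductor-like polarizable continuum model of acetonitrile in place of the gas phase moves the barrier, counted from the separated molecules, by 0.6 kcal/mol, which counts as about the same, and at B3LYP-D3(BJ)/def2-SVP, in electronic energy, the SMD (solvation model based on density) continuum model of acetonitrile in place of the gas phase moves the barrier, counted from the separated molecules, by 0.1 kcal/mol, which counts as about the same. For the other solvent, at B3LYP-D3(BJ)/def2-SVP, in electronic energy, a conductor-like polarizable continuum model of toluene in place of the gas phase moves the barrier, counted from the separated molecules, by 0.2 kcal/mol, which counts as about the same, and at B3LYP-D3(BJ)/def2-SVP, in electronic energy, the SMD (solvation model based on density) continuum model of toluene in place of the gas phase moves the barrier, counted from the separated molecules, by 1.0 kcal/mol, which counts as about the same.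

Where does the step lead? The step ends on a reaction energy in electronic energy between the minima at the two ends of the path at B3LYP-D3(BJ)/def2-SVP in the gas phase that comes to -32.9 kcal/mol. The same step carries a reaction energy in electronic energy between the minima at the two ends of the path at ωB97M-V/def2-TZVP//B3LYP-D3(BJ)/def2-SVP in the gas phase that comes to -39.0 kcal/mol.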